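`C[C:1](=[C:8]=O)[CH:2](C)C`

Let me start with the bonds. C1-H2 forms. C2-C8 forms. C2-H2 breaks. That is the whole list of bonds made and lost, and I write the step out in full: `C[C:1](=[C:8]=O)[CH:2](C)C>>C[CH:1]1[C:8](=O)[C:2]1(C)C`.

Now I read the starting structure, `C[C:1](=[C:8]=O)[CH:2](C)C`. C1 carries a methyl group, a double bond to C8, and a single bond to C2. C8 carries the oxygen through a second double bond. C2 holds two methyl groups and H2. I commit to that picture.

Then the product, `C[CH:1]1[C:8](=O)[C:2]1(C)C`. C1, C8 and C2 are joined into a three-membered ring. C8 keeps its carbonyl oxygen. The former H2 now stands on C1. C2 keeps both methyl groups. C1-C8 drops to a single bond.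

So H2 has to travel from C2 to its neighbour C1, and C2 has to reach across to C8. Which atoms take part? C1, C2, H2 and C8. At the saddle point the reacting atoms form a ring of four atoms. Good, the step is clear to me.

Next, the geometries. The saddle point and the minima on both sides of it were optimised at B3LYP-D3(BJ)/def2-SVP in the gas phase. Every other level is a single point on those geometries. I keep that in mind for each number below.

What is open? How high is the barrier at the geometry's own level? What does each of the other levels give for it? What does the dispersion term do to it? By how much does each of the other levels differ from the geometry's own?

I need a convention for the energies, and I fix it now: what follows is electronic energy at B3LYP-D3(BJ)/def2-SVP in the gas phase wherever nothing else is named, with each barrier counted from the minimum at the reactant end of the path.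

Barriers come next, one level after another. For the hydrogen shift with ring closure, on the geometries optimised at B3LYP-D3(BJ)/def2-SVP, the saddle point's and those of the minima on both sides, the barrier in electronic energy above the minimum at the reactant end of the path in the gas phase comes to 68.5 kcal/mol at B3LYP-D3(BJ)/def2-SVP, 68.4 kcal/mol at B3LYP/def2-SVP, 70.2 kcal/mol at M06-2X/def2-TZVP and 68.2 kcal/mol at ωB97M-V/def2-TZVP.

Now the reaction energies, in the same order of levels. At the geometry's own level I find a 16.4 kcal/mol reaction energy in electronic energy between the minima at the two ends of the path at B3LYP-D3(BJ)/def2-SVP in the gas phase. With the dispersion term left out there is a 16.1 kcal/mol reaction energy in electronic energy between the minima at the two ends of the path at B3LYP/def2-SVP//B3LYP-D3(BJ)/def2-SVP in the gas phase. The next level yields a 16.6 kcal/mol reaction energy in electronic energy between the minima at the two ends of the path at M06-2X/def2-TZVP//B3LYP-D3(BJ)/def2-SVP in the gas phase. The remaining one yields a 16.4 kcal/mol reaction energy in electronic energy between the minima at the two ends of the path at ωB97M-V/def2-TZVP//B3LYP-D3(BJ)/def2-SVP in the gas phase.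

Now the shifts of the barrier against the geometry's own level. I begin with the dispersion term: at B3LYP-D3(BJ)/def2-SVP, in electronic energy, the D3(BJ) dispersion term moves the barrier, counted from the minimum at the reactant end of the path, by 0.1 kcal/mol, which counts as about the same. Then the next level in my order: going from B3LYP-D3(BJ)/def2-SVP to M06-2X/def2-TZVP//B3LYP-D3(BJ)/def2-SVP, in electronic energy in the gas phase, raises the barrier, counted from the minimum at the reactant end of the path, by 1.6 kcal/mol. And for the remaining one, going from B3LYP-D3(BJ)/def2-SVP to ωB97M-V/def2-TZVP//B3LYP-D3(BJ)/def2-SVP, in electronic energy in the gas phase, moves the barrier, counted from the minimum at the reactant end of the path, by 0.3 kcal/mol, which counts as about the same.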